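`FC(F)(F)[C:2]([O:4][C@H:8](Cc1ccccc1)[CH:6]=[CH2:9])=[NH:7]`

How do I read this step from its structures, and what becomes of its barrier between two kinds of calculation?

A trifluoromethyl group sits on C2 and a benzyl group sits on C8, as the step drawn here shows: `FC(F)(F)[C:2]([O:4][C@H:8](Cc1ccccc1)[CH:6]=[CH2:9])=[NH:7]>>FC(F)(F)[C:2](=[O:4])[NH:7][CH2:9]/[CH:6]=[CH:8]\Cc1ccccc1`.

As drawn, from left to right, this step is a [3,3]-sigmatropic rearrangement of an allylic imidate to an amide (the Overman type).

Take the reactant piece by piece. C2 is the imidate carbon: besides the trifluoromethyl group, it has a double bond to N7 and a single bond to O4. N7 carries one hydrogen and has no bond to any carbon other than C2. O4 links C2 to C8, and C8 is the stereocentre of the molecule, bearing O4, the benzyl group, one hydrogen and C6. C6 carries one hydrogen and has a double bond to C9, and C9 is a methylene end with two hydrogens. C8, C6 and C9 make up the allylic part, while N7, C2 and O4 make up the imidate part.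

Six bonds change in this step. N7-C9 forms and O4-C8 breaks. C2-O4 rises to a double bond and N7-C2 drops to a single bond. C8-C6 rises to a double bond and C6-C9 drops to a single bond. At the calculated saddle point, the reacting atoms N7, C2, O4, C8, C6 and C9 form a ring of six atoms, a chair.

The product is an amide with C2 as its carbonyl carbon. N7 now bears C9, and the benzyl group stands on C8, an alkene carbon that is no longer a stereocentre, with the new double bond drawn cis.

Electronic energies in the gas phase, barriers from the reactant at its lowest located minimum; both levels on geometries from B3LYP-D3(BJ)/def2-SVP.

35.6 kcal/mol at B3LYP/def2-SVP, 34.4 kcal/mol at B3LYP-D3(BJ)/def2-SVP: this step's barrier moves by -1.2 kcal/mol between the two.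

Eight of ten of the 85 steps of its class computed alike show a move between -5.6 kcal/mol and -2.1 kcal/mol, with a median of -3.4 kcal/mol: this step lies over the upper end of that span.

A next step of this class computed alike: its barrier at B3LYP/def2-SVP plus the class's median, give or take 2.2 kcal/mol, is what to expect at B3LYP-D3(BJ)/def2-SVP: it held in eight of ten or more of these steps.

This step's own sum, 32.2 kcal/mol, misses its barrier at B3LYP-D3(BJ)/def2-SVP by 2.2 kcal/mol: within the allowance; that allowance is the span's longer side: a step can lie beyond the nearer end of the span and within the allowance; without the median added the miss is 1.2 kcal/mol; this step is itself among the 85 steps counted.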